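Student: For `CO/[CH:5]=[CH:4]/[CH:2]=[CH:7]/COC[CH:6]=[CH2:8]>>CO[C@@H:5]1[CH2:8][C@@H:6]2COC[C@@H:7]2[CH:2]=[CH:4]1`, how high is the barrier, and how far does that number depend on the level of theory?

Tutor: Let us begin with the bonds. C7-C6 forms, C5-C8 forms, and nothing breaks outright. C4-C5, C7-C2 and C6-C8 each drop to a single bond, and C2-C4 rises to a double bond. C7 and C6 are already tied together through a chain that holds an oxygen atom, so C7-C6 closes a five-membered ring. C5-C8 closes a six-membered ring of carbon atoms, and the methoxy group stays on C5.

As drawn, from left to right, this step is an intramolecular Diels-Alder reaction.

The ring fusion at the saddle point is cis. That saddle point and the minima on both sides were optimised at B3LYP-D3(BJ)/def2-SVP, and every other level we meet here is a single point on those geometries. That leaves three open questions. How high does the saddle point stand above the reactant? Where does the product lie relative to the reactant? How far do these two numbers differ from level to level?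

Energies are given in electronic energy at B3LYP-D3(BJ)/def2-SVP in the gas phase and a barrier is counted from the reactant at its lowest located minimum, unless something else is named.

Start with the level of the geometries. The calculation assigns this step a barrier that comes to 21.8 kcal/mol above the reactant at its lowest located minimum, in electronic energy at B3LYP-D3(BJ)/def2-SVP in the gas phase. From reactant to product, it finds a reaction energy of -30.8 kcal/mol between the reactant and the product, each at its lowest located minimum, in electronic energy at B3LYP-D3(BJ)/def2-SVP in the gas phase.

Now keep the basis set and take the single point at B3LYP/def2-SVP. This single point yields a barrier that comes to 28.8 kcal/mol above the reactant at its lowest located minimum, in electronic energy at B3LYP/def2-SVP//B3LYP-D3(BJ)/def2-SVP in the gas phase. Set against the reference, with B3LYP-D3(BJ)/def2-SVP as the reference, B3LYP/def2-SVP//B3LYP-D3(BJ)/def2-SVP gives a barrier, counted from the reactant at its lowest located minimum, that is 7.0 kcal/mol higher, in electronic energy in the gas phase. The two ends of the step are separated by a reaction energy of -25.0 kcal/mol between the reactant and the product, each at its lowest located minimum, in electronic energy at B3LYP/def2-SVP//B3LYP-D3(BJ)/def2-SVP in the gas phase.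

Next, both the functional and the basis set change, with PBE0-D3(BJ)/def2-TZVP. Here the step carries a barrier that comes to 20.6 kcal/mol above the reactant at its lowest located minimum, in electronic energy at PBE0-D3(BJ)/def2-TZVP//B3LYP-D3(BJ)/def2-SVP in the gas phase. Again set against the reference, with B3LYP-D3(BJ)/def2-SVP as the reference, PBE0-D3(BJ)/def2-TZVP//B3LYP-D3(BJ)/def2-SVP gives a barrier, counted from the reactant at its lowest located minimum, that is 1.2 kcal/mol lower, in electronic energy in the gas phase. For the whole step, the computed value is a reaction energy of -36.3 kcal/mol between the reactant and the product, each at its lowest located minimum, in electronic energy at PBE0-D3(BJ)/def2-TZVP//B3LYP-D3(BJ)/def2-SVP in the gas phase.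

What about M06-2X/6-31G(d)? The single point there shows a barrier that comes to 22.8 kcal/mol above the reactant at its lowest located minimum, in electronic energy at M06-2X/6-31G(d)//B3LYP-D3(BJ)/def2-SVP in the gas phase. The product side comes with a reaction energy of -37.0 kcal/mol between the reactant and the product, each at its lowest located minimum, in electronic energy at M06-2X/6-31G(d)//B3LYP-D3(BJ)/def2-SVP in the gas phase.

Two levels remain, and we take ωB97X-D/6-311+G(d,p) first. Its single point has a barrier that comes to 26.0 kcal/mol above the reactant at its lowest located minimum, in electronic energy at ωB97X-D/6-311+G(d,p)//B3LYP-D3(BJ)/def2-SVP in the gas phase. As a shift, with B3LYP-D3(BJ)/def2-SVP as the reference, ωB97X-D/6-311+G(d,p)//B3LYP-D3(BJ)/def2-SVP gives a barrier, counted from the reactant at its lowest located minimum, that is 4.2 kcal/mol higher, in electronic energy in the gas phase. Reactant and product stand apart by a reaction energy of -35.7 kcal/mol between the reactant and the product, each at its lowest located minimum, in electronic energy at ωB97X-D/6-311+G(d,p)//B3LYP-D3(BJ)/def2-SVP in the gas phase.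

Finally, we come to ωB97M-V/def2-TZVP. The saddle point on this last single point shows a barrier that comes to 25.9 kcal/mol above the reactant at its lowest located minimum, in electronic energy at ωB97M-V/def2-TZVP//B3LYP-D3(BJ)/def2-SVP in the gas phase. Its shift reads the same way: with B3LYP-D3(BJ)/def2-SVP as the reference, ωB97M-V/def2-TZVP//B3LYP-D3(BJ)/def2-SVP gives a barrier, counted from the reactant at its lowest located minimum, that is 4.1 kcal/mol higher, in electronic energy in the gas phase. The step as a whole closes with a reaction energy of -35.0 kcal/mol between the reactant and the product, each at its lowest located minimum, in electronic energy at ωB97M-V/def2-TZVP//B3LYP-D3(BJ)/def2-SVP in the gas phase.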